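What comes to mind first, looking at `C[Si](C)(C)Cc1ccc[n:4][c:5]1[N:7]=[N+:8]=[N-:9]>>C[Si](C)(C)Cc1ccc[n:4]2[c:5]1[n:7][n:8][n:9]2`, is a ring nitrogen, N4, and the far end of an azide chain, N9, two atoms that the product joins. The step drawn here, read from left to right, is an azide-tetrazole ring closure. The left side has a six-membered ring carrying a chain of three nitrogens, and the right side has a five-membered ring fused to that six-membered ring. The trimethylsilylmethyl group stands on the ring carbon next to C5. The new bond is N4-N9.

The forecaster reasoned that the lone pair of N4 would add to N9. It reasoned that no bond would have to break, and that the cost would lie in bringing N4 and N9 together and bending the azide inward. It expected the azide to lose some of its delocalization in the bend, and it expected the new bond to gain strength only after a large change of geometry. From that cost the forecaster guessed a figure for the barrier. The forecaster inferred that the payoff of the tetrazole would arrive late. It expected the azide to be only partly bent at the transition state, and it expected N4-N9 to be still long there. That should make the transition state central.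

Each of these claims needs a number, and a height needs its terms fixed: unless something else is named, an energy here is an electronic energy with zero-point energy at ωB97M-V/def2-TZVP on geometries from B3LYP-D3(BJ)/def2-SVP in the gas phase, and a barrier is counted from the minimum at the reactant end of the path. Does a surrounding medium change the height? Going from the gas phase to the SMD (solvation model based on density) continuum model of acetonitrile at B3LYP-D3(BJ)/def2-SVP, in electronic energy, moves the barrier, counted from the reactant at its lowest located minimum, by 0.9 kcal/mol, which counts as about the same. And the other medium? Going from the gas phase to the SMD (solvation model based on density) continuum model of toluene at B3LYP-D3(BJ)/def2-SVP, in electronic energy, moves the barrier, counted from the reactant at its lowest located minimum, by 0.6 kcal/mol, which counts as about the same. How high is the climb, and how much does it depend on the method? With the saddle point and the minima on both sides kept as optimised at B3LYP-D3(BJ)/def2-SVP, the barrier in electronic energy with zero-point energy above the minimum at the reactant end of the path in the gas phase comes to 18.3 kcal/mol at B3LYP-D3(BJ)/def2-SVP, 21.8 kcal/mol at M06-2X/def2-TZVP, 18.6 kcal/mol at PBE0-D3(BJ)/def2-SVP, 18.2 kcal/mol at PBE0-D3(BJ)/def2-TZVP and 18.4 kcal/mol at ωB97M-V/def2-TZVP. The blind forecast of 21.0 kcal/mol for the barrier in electronic energy with zero-point energy above the minimum at the reactant end of the path at ωB97M-V/def2-TZVP//B3LYP-D3(BJ)/def2-SVP in the gas phase was 2.6 kcal/mol too high.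

Where do the two ends of the path lie relative to each other? The closure carries a -5.7 kcal/mol reaction energy in electronic energy with zero-point energy between the minima at the two ends of the path at ωB97M-V/def2-TZVP//B3LYP-D3(BJ)/def2-SVP in the gas phase. Is the top of the climb a genuine saddle point? The optimised structure has a single imaginary frequency of 259i cm-1, and the path has a single stage.

What length does the new bond have there? The yardstick is an N4-N9 distance of 1.35 Å at the product end of the path. The transition state has an N4-N9 distance of 2.02 Å at the transition state. The forecast of 2.00 Å for N4-N9 was 0.02 Å too short, which counts as a hit.

Length alone leaves the electronic side open, and two further quantities must be defined: charges are IAO charges and bond orders are Wiberg bond orders in the IAO basis, at B3LYP-D3(BJ)/def2-SVP. What happens on the two atoms being joined? The calculation has -0.31 e on N4 at the reactant end of the path and -0.18 e on N4 at the transition state. Its counterpart at the azide end shows -0.13 e on N9 at the reactant end of the path and -0.07 e on N9 at the transition state. How far have the bonds come? The structure at the top shows a bond order of 0.42 for N4-N9, a bond order of 1.15 for C5-N7 and a bond order of 2.11 for N8-N9. N4-N9 has covered 35% of the way to its product bond order. The blind forecast that the transition state would be central does not hold: this is an early transition state.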